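In the reaction `CN(C)C(=O)c1cccc(-[n:6]2[n:9][n:3][c:4](C)[n:8]2)c1>>CN(C)C(=O)c1cccc([N-:6][N+:8]#[C:4]C)c1.[N:3]#[N:9]`, the groups on the reacting atoms can be read off the drawing: a methyl group sits on C4 and a phenyl ring sits on N6, and that phenyl ring carries a dimethylamide group in the meta position with respect to N6. The step drawn here, read from left to right, is a loss of dinitrogen from a 2,5-disubstituted tetrazole to a nitrile imine.

The ring of the reactant `C[c:4]1[n:3][n:9][n:6](-c2cccc(C(=O)N(C)C)c2)[n:8]1` has five members, four nitrogens and one carbon. Going round it, the atoms run N6, N9, N3, C4, N8 and back to N6. N6 has N9 and N8 as ring neighbours and bears the phenyl ring. C4 is the only ring carbon; its ring neighbours are N3 and N8, and it bears the methyl group. N3, N8 and N9 carry no substituent. The reactant is drawn without formal charges.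

Two ring bonds break in this step: C4-N3 and N6-N9. These two cuts lie on opposite sides of the pair N9 and N3, and they divide the ring into two fragments. One fragment consists of N9 and N3 alone, which leave as dinitrogen, `N#N`, drawn with a triple bond between them. The other fragment holds N6, N8 and C4 as an open chain, `C[C:4]#[N+:8][N-:6]c1cccc(C(=O)N(C)C)c1`. N8 stands in the middle of that chain, bonded to N6 on one side and to C4 on the other. The phenyl ring stays on N6 at one end of the chain, and the methyl group stays on C4 at the other end. In the product as drawn, C4 and N8 are joined by a triple bond, N8 bears a positive formal charge and N6 a negative one. N6 is then bonded only to N8 and to the phenyl ring, and C4 only to N8 and to the methyl carbon. No bond forms between atoms that were unconnected in the reactant. The dimethylamide group stands outside the reacting atoms and is drawn unchanged on both sides of the arrow.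

At B3LYP-D3(BJ)/def2-SVP in the gas phase: electronic energies, counted from the minimum at the reactant end of the path; a bond's progress is the share made of its change in Wiberg bond order between the path's two ends. This step's barrier is 38.5 kcal/mol and its reaction energy +16.4 kcal/mol. At the saddle point C4-N3 measures 1.78 Å (bond order 0.54) and N6-N9 measures 2.19 Å (bond order 0.31). 68%: so far, on the mean, the two breaking bonds have come at the saddle point; over 74 steps of the class, computed alike, the median is 68%, and the middle eight tenths run from 67% to 71%: this step lies at that median. These steps split at their median reaction energy, +20.4 kcal/mol: the less uphill half has its saddle points at a median of 68%, the other half at 69%: within a point of each other: in this class the two halves do not part; this step is of the less uphill half. The 87 classes computed alike, cut in three by their median reaction energies: in the most downhill third (-107.9 kcal/mol to -31.5 kcal/mol) the classes' saddle points lie at a median of 27%, in the middle third at 39%, in the third at the uphill end (-9.5 kcal/mol to +39.7 kcal/mol) at 51%; this step's class, at +20.4 kcal/mol, is of the last third; for related steps textbooks know this direction, the more downhill the earlier the saddle point, as the Hammond postulate. A next step of this step's class has 3 points to allow for around the class's median: eight of ten or more of its steps keep within that.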